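What could the forecaster see, and what was hidden? It saw the two drawn molecules, the product, the bonds that change, and what was asked. It saw no energy, no length and no bond order. The whole step is `C=C=[C:1]=[CH2:4].C/[CH:7]=[CH:3]\[NH2:6]>>[H]/[N:6]=[CH:3]/[CH:7](C)[C:1](=C=C)[CH3:4]`.

Who are the two molecules? Partner A is `C/[CH:7]=[CH:3]\[NH2:6]`, which bears H6, C3, N6 and C7, and partner B is `C=C=[C:1]=[CH2:4]`, which bears C1 and C4. In the drawing, C1 is an inner carbon of a chain of three cumulated double bonds and C4 is its methylene end. C7 carries a methyl group and is joined to C3 by a double bond. C3 carries the amino nitrogen N6, to which H6 is attached.

Which bonds have to change? H6-C4 forms and C7-C1 forms, while N6-H6 breaks. The six atoms H6, C4, C1, C7, C3 and N6 make up the ring of the transition state. In the drawn product N6 and C3 share a double bond, C3 and C7 a single one, and C4 has become a methyl group on an allene.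

How high did the forecaster put the barrier? The forecaster reasoned that the lone pair on nitrogen would push electron density onto C7 and make it a good attacking end. It reasoned that attack at the inner carbon would leave an allene in the product and so bring relief. The forecaster thought the new imine double bond should help as well, and that the methyl group might add some stabilisation. It also thought that the bond from nitrogen to hydrogen should stretch more easily toward carbon than one from carbon to hydrogen would. The barrier was therefore expected to be easier than that of a plain hydrocarbon case.

Where did the forecaster put the hydrogen? The forecaster judged the step to be clearly exothermic, so that the transition state should not be late. It reasoned that the hydrogen would still have to be well on its way in a transfer of this kind. The hydrogen was expected to lie somewhat closer to nitrogen than to carbon. The forecaster concluded that the transition state would be central, with forming and breaking both advanced yet short of the midpoint.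

What does the geometry look like? According to the calculation, the path runs in one stage. The saddle point shows 1.74 Å for H6-C4 and 2.00 Å for C7-C1 and 1.11 Å for N6-H6 at the transition state. For reference, the path has an N6-H6 distance of 1.02 Å at the reactant end of the path and an H6-C4 distance of 1.10 Å at the product end of the path.

How far have the bonds changed? One convention is needed here: the bond orders are of Wiberg's kind, in the IAO basis, at B3LYP-D3(BJ)/def2-SVP. The calculation finds that C7-C1 stands at 48% of its change in bond order at the transition state, and that N6-H6 stands at 23% of its change in bond order. For the hydrogen's new bond, H6-C4 stands at 21% of its change in bond order. Over the set, on average the three forming and breaking bonds stand at 31% of their change in bond order.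

What does the climb cost? The convention for energies: barriers are counted from the separated molecules; unless something else is named they are given in electronic energy, in the gas phase, at ωB97M-V/def2-TZVP//B3LYP-D3(BJ)/def2-SVP. The calculation gives a barrier of 25.3 kcal/mol in electronic energy above the separated molecules at ωB97M-V/def2-TZVP//B3LYP-D3(BJ)/def2-SVP in the gas phase. Splitting the climb into parts, the calculation gives 18.9 kcal/mol of electronic energy to distort partner A into its transition-state shape at B3LYP-D3(BJ)/def2-SVP in the gas phase. The other molecule takes 20.1 kcal/mol of electronic energy to distort partner B into its transition-state shape at B3LYP-D3(BJ)/def2-SVP in the gas phase. Against these stands an electronic interaction energy of -19.0 kcal/mol between the two distorted partners at the transition state at B3LYP-D3(BJ)/def2-SVP in the gas phase.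

What became of the guesses? On the breaking bond, the blind forecast of 1.20 Å for N6-H6 at the transition state came out 0.09 Å too long, which counts as a hit. On the hydrogen's new bond, the forecast of 1.50 Å for H6-C4 came out 0.24 Å too short. On the character of the saddle point, the blind forecast that the transition state would be central does not hold: this is an early transition state. On the energy, the blind forecast of 21.0 kcal/mol for the barrier in electronic energy above the separated molecules at ωB97M-V/def2-TZVP//B3LYP-D3(BJ)/def2-SVP in the gas phase came out 4.3 kcal/mol too low.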